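The bonds to be made and broken can be read from `CO[c:6]1nc[cH:2][n:9][n:1]1.COC(C)(C)[C:8]#[CH:7]>>COC(C)(C)[c:8]1[cH:2]cn[c:6](OC)[cH:7]1.[N:9]#[N:1]`: C6-C7 and C2-C8 form, while C6-N1 and N9-C2 break. As drawn, from left to right, this step is a Diels-Alder reaction of a triazine or pyridazine with an alkyne in which dinitrogen leaves in the same kinetic step. From the saddle point the path followed at this level leads down to the aromatic ring and dinitrogen and passes the bicyclic adduct's geometry without stopping at a minimum. The triazine `CO[c:6]1nc[cH:2][n:9][n:1]1` is a six-membered ring of three carbon and three nitrogen atoms, in which N1 and N9 are direct neighbours. C6 carries a methoxy group and stands between N1 and the third ring nitrogen, which bears no label. C2 carries one hydrogen and stands between N9 and the unlabelled ring carbon, itself bonded to that third nitrogen. The alkyne `[CH:7]#[C:8]C(C)(C)OC` has a terminal triple bond, C7-C8: C7 carries one hydrogen, and C8 carries a quaternary carbon with two methyl groups and a methoxy group. The pairing as drawn joins the methoxy-bearing C6 to the hydrogen-bearing C7, and the hydrogen-bearing C2 to the substituted C8. Loss of C6-N1 and N9-C2 frees N1 and N9 from the ring as `N#N`, a molecule with a triple bond between the two nitrogen atoms. The other product, `CO[c:6]1[cH:7][c:8](C(C)(C)OC)[cH:2]cn1`, is a pyridine: a new six-membered ring of five carbon atoms and the third nitrogen, with C7 and C8 as ring neighbours. The geometries come from B3LYP-D3(BJ)/def2-SVP; the barriers, electronic energies in the gas phase, count from the separated molecules. 19.0 kcal/mol at B3LYP-D3(BJ)/def2-SVP, 23.7 kcal/mol at B3LYP-D3(BJ)/def2-TZVP: this step's barrier moves by +4.7 kcal/mol between the two. Computed alike, 296 steps of its class show a median move of +3.5 kcal/mol; the middle eight tenths reach from +2.7 kcal/mol to +5.0 kcal/mol: this step lies inside that span. For a next step computed alike expect the barrier at B3LYP-D3(BJ)/def2-TZVP within 1.5 kcal/mol of its barrier at B3LYP-D3(BJ)/def2-SVP plus the class's median: among the steps counted the allowance covered eight of ten or more. Before anything is added, this step's two barriers stand 4.7 kcal/mol apart; with the median added the sum reads 22.5 kcal/mol and misses by 1.2 kcal/mol: within the allowance. This step is itself among the 296 steps counted.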